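Let us name the bonds to be made and broken in `CO[C:9](C)=[C:1]=O.COCC[CH:6]=[O:7]>>COCC[C@H:6]1[C@@:9](C)(OC)[C:1](=O)[O:7]1`. C9-C6 forms and C1-O7 forms. Does anything break outright? No: C9-C1 drops to a single bond, and C6-O7 drops to a single bond. Now look at the atoms. C9 carries a methyl group and a methoxy group and is doubly bonded to C1, and C1 also has a double bond to its own oxygen. C6 is the carbonyl carbon of the aldehyde, and O7 is its oxygen. Count the ring in the product: four atoms, three carbons and one oxygen. As drawn, from left to right, this step is a [2+2] cycloaddition of a ketene with a carbonyl compound to a beta-lactone.

Where was the saddle point found? The saddle point and the minima on both sides were optimised at B3LYP-D3(BJ)/def2-SVP, and every other level here is a single point on those geometries. What happens to the barrier when you change the level and leave the structures alone? And how high is it at each level? Unless something else is named, an energy here is an electronic energy at B3LYP-D3(BJ)/def2-SVP in the gas phase, and a barrier is counted from the separated molecules.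

We take the levels one by one, beginning with the name that shares its opening letters with the geometry's level. Going from B3LYP-D3(BJ)/def2-SVP to B3LYP/6-31G(d)//B3LYP-D3(BJ)/def2-SVP, in electronic energy in the gas phase, raises the barrier, counted from the separated molecules, by 6.8 kcal/mol. Now keep the basis set of the geometry's level and take a new functional. Going from B3LYP-D3(BJ)/def2-SVP to PBE0-D3(BJ)/def2-SVP//B3LYP-D3(BJ)/def2-SVP, in electronic energy in the gas phase, lowers the barrier, counted from the separated molecules, by 2.7 kcal/mol. What about that same basis set with one further functional? Going from B3LYP-D3(BJ)/def2-SVP to ωB97X-D/def2-SVP//B3LYP-D3(BJ)/def2-SVP, in electronic energy in the gas phase, raises the barrier, counted from the separated molecules, by 3.8 kcal/mol.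

Those were the shifts; now for the barriers themselves, in the same order of levels. With the saddle point and the minima on both sides kept as optimised at B3LYP-D3(BJ)/def2-SVP, the barrier in electronic energy above the separated molecules in the gas phase comes to 14.4 kcal/mol at B3LYP-D3(BJ)/def2-SVP, 21.1 kcal/mol at B3LYP/6-31G(d), 11.7 kcal/mol at PBE0-D3(BJ)/def2-SVP and 18.1 kcal/mol at ωB97X-D/def2-SVP.

What about the far end of the step, where the product lies? Here you compare the two sides of the reaction, and you start again from the geometry's own level. The calculation gives a reaction energy in electronic energy between the separate, relaxed molecules of the two sides at B3LYP-D3(BJ)/def2-SVP in the gas phase that comes to -43.6 kcal/mol. Next stands a reaction energy in electronic energy between the separate, relaxed molecules of the two sides at B3LYP/6-31G(d)//B3LYP-D3(BJ)/def2-SVP in the gas phase that comes to -37.5 kcal/mol. For the third name you have a reaction energy in electronic energy between the separate, relaxed molecules of the two sides at PBE0-D3(BJ)/def2-SVP//B3LYP-D3(BJ)/def2-SVP in the gas phase that comes to -51.4 kcal/mol. And the last case is a reaction energy in electronic energy between the separate, relaxed molecules of the two sides at ωB97X-D/def2-SVP//B3LYP-D3(BJ)/def2-SVP in the gas phase that comes to -49.1 kcal/mol.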